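Start with the groups on and next to the reacting atoms, straight off the drawing: `C[C@@:1]1(c2cc(F)cc(F)c2)[CH2:2][C:5](=O)[O:6]1>>C[C:1](c1cc(F)cc(F)c1)=[CH2:2].O=[C:5]=[O:6]`. The step drawn here, read from left to right, is a loss of carbon dioxide from a beta-lactone ([2+2] cycloreversion to an alkene).

The reactant `C[C@@:1]1(c2cc(F)cc(F)c2)[CH2:2][C:5](=O)[O:6]1` holds a four-membered ring of three carbons and one oxygen. Going round it, C1 is joined to O6 and C2 inside the ring and carries a methyl group and a difluorophenyl group outside it. C1 bears no hydrogen and is the one stereocentre of the molecule. In the aryl group the two fluorines both stand meta to the carbon attached to C1. C2 is a plain methylene with two hydrogens, and it links C1 to C5. C5 is the carbonyl carbon: it carries the carbonyl oxygen outside the ring and a single bond to O6 inside it. O6 is the ring oxygen, which ties the ester group back to C1. So every substituent on the ring beyond hydrogen and the carbonyl oxygen sits on C1.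

Two bonds break: C2-C5 and C1-O6. These are the two ring bonds opposite each other, so the four ring atoms part into two pairs, C1 with C2 and C5 with O6. The remaining two ring bonds stay and change their order: C2-C1 rises to a double bond, and O6-C5 rises to a double bond. One molecule gives two.

The alkene `[CH2:2]=[C:1](C)c1cc(F)cc(F)c1` has as its new feature the double bond between C1 and C2, with methyl and aryl on C1, a terminal methylene at C2, and the stereocentre gone. The other product, `O=[C:5]=[O:6]`, has C5 bearing two double bonds to oxygen, one of them to O6.

Counted from the reactant at its lowest located minimum; in this class one molecule passes through the saddle point; all at B3LYP-D3(BJ)/def2-SVP, geometries and harmonic frequencies too, as an ideal gas at 298.15 K and 1 atm. A Gibbs free energy of activation adds to the electronic barrier the changes in zero-point energy, thermal enthalpy and, times minus the temperature, entropy. The barrier goes from 32.5 kcal/mol in electronic energy to 29.8 kcal/mol in free energy: by -2.7 kcal/mol. By itself the entropy term is -0.9 kcal/mol: on one molecule's way to the saddle point, translation and nearly all rotation stay as they were. 170 reactions counted for the class: a median correction of -2.9 kcal/mol, four in five between -3.4 kcal/mol and -2.3 kcal/mol; here it lies inside that range. Taking 2.9 kcal/mol off the electronic barrier of each of these reactions gave the one in free energy to within 0.6 kcal/mol in at least four cases in five: the margin to keep. Here: 32.5 kcal/mol less 2.9 kcal/mol leaves 29.6 kcal/mol, against 29.8 kcal/mol computed: 0.2 kcal/mol apart, inside the margin.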